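In the azomethine imine `CC(=O)[N-:9][N+:2](C)=[CH2:5]`, an acetyl group sits on N9, which bears the formal negative charge, and a methyl group sits on N2, which bears the formal positive charge; N2 is doubly bonded to C5, a methylene end with two hydrogens. The alkene `C1CC1[CH:6]=[CH2:8]` carries a cyclopropyl group and one hydrogen on C6, and its other carbon, C8, is a methylene end. The product side is a single neutral molecule, `CC(=O)[N:9]1[N:2](C)[CH2:5][C@@H:6](C2CC2)[CH2:8]1`. As drawn, from left to right, this step is a 1,3-dipolar cycloaddition of an azomethine imine to an alkene. Two bonds form: C5-C6, which joins the methylene end of the azomethine imine to the alkene carbon bearing the cyclopropyl group, and N9-C8, which joins the nitrogen bearing the acetyl group to the methylene end of the alkene. C5-N2 drops to a single bond, and C6-C8 drops to a single bond; no pair of atoms loses its bond altogether. The product is a saturated five-membered ring with two neighbouring nitrogen atoms. The formal charges on N9 and N2 are gone on the product side. C6 is the one ring carbon with a substituent, and it is drawn as a stereocentre, with C5 and C8 as its ring neighbours. The comparison is of electronic energies in the gas phase; both levels are run on one set of geometries, from B3LYP-D3(BJ)/def2-SVP; a reaction energy is the difference between the separate, relaxed molecules of the two sides. The reaction energy of this step is -45.9 kcal/mol at M06-2X/def2-TZVP, -48.6 kcal/mol at ωB97M-V/def2-TZVP; the shift is -2.7 kcal/mol. Over 238 counted steps of this class, the median shift is -2.9 kcal/mol and eight of ten fall between -3.4 kcal/mol and -2.3 kcal/mol; this step is among those counted and lies inside that span. With a further step of this class in hand, the estimate of the reaction energy at ωB97M-V/def2-TZVP is the value at M06-2X/def2-TZVP less 2.9 kcal/mol; the margin is 0.6 kcal/mol (how far the span above reaches from its median); that margin is on the change of level alone. Applied to this step, the rule turns -45.9 kcal/mol into -48.8 kcal/mol (less 2.9 kcal/mol); the calculation at ωB97M-V/def2-TZVP has -48.6 kcal/mol; the difference, 0.2 kcal/mol, is inside the margin.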